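`C=CC[N:8]=[N+:7]=[N-:9].C[C:6]([N+](=O)[O-])=[CH2:5]>>C=CC[N:8]1[N:7]=[N:9][CH2:5][C@@:6]1(C)[N+](=O)[O-]`

`C[N:8]=[N+:7]=[N-:9].C[C:6]([N+](=O)[O-])=[CH2:5]>>C[N:8]1[N:7]=[N:9][CH2:5][C@:6]1(C)[N+](=O)[O-]`

Each of the two reactions drawn here, read from left to right, is a 1,3-dipolar cycloaddition of an azide to an alkene.

Same in both: the alkene, a propene with a nitro group on its inner carbon. C6 is that inner carbon, carrying the nitro group and a methyl group; C5 is the methylene end. Also the same: the azide chain N8, N7, N9, with N7 in the middle and N9 at the free end. In the allyl member and the methyl member alike, two bonds form: N8-C6 and N9-C5. No bond breaks. N8-N7 drops to a single bond, and C6-C5 drops to a single bond. Note to self: the one change is the group on N8. The allyl member has an allyl group there, the methyl member a methyl group. N8 is an atom that gains a bond: the changed group sits directly on a reacting atom. The carbon-carbon double bond of the allyl group lies further off and is drawn unchanged in the product. Each product is a ring of five atoms, N8, N7, N9, C5 and C6, with a double bond drawn between N7 and N9. C6 ends up with four non-hydrogen neighbours: N8, C5, the nitro nitrogen and the methyl carbon. N8 keeps its group, allyl or methyl, as a ring substituent.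

A gap is called only where it is larger than 1.0 kcal/mol; the kind of energy and the medium stay the same throughout: electronic energy, in the gas phase; a barrier means, for both members, the height above the separated molecules; one set of geometries, from B3LYP-D3(BJ)/def2-SVP, serves both levels.

At B3LYP-D3(BJ)/def2-SVP the barrier is 9.8 kcal/mol for the allyl member and 10.3 kcal/mol for the methyl member: the two lie 0.5 kcal/mol apart, too close to call.

At ωB97M-V/def2-TZVP the calculation gives 17.4 kcal/mol for the allyl member and 16.2 kcal/mol for the methyl member; between the two lies a gap of 1.2 kcal/mol, the methyl member being the lower.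

The change from B3LYP-D3(BJ)/def2-SVP to ωB97M-V/def2-TZVP moves the allyl member's barrier by +7.6 kcal/mol and the methyl member's by +5.9 kcal/mol; taken as the methyl member's barrier less the allyl member's, the gap is +0.5 kcal/mol at B3LYP-D3(BJ)/def2-SVP and -1.2 kcal/mol at ωB97M-V/def2-TZVP, a move of 1.7 kcal/mol.

Across 490 counted pairs of 505 reactions in this class, barriers move by 6.2 kcal/mol in the median, gaps by 0.4 kcal/mol, each taken without its sign; in eight of ten pairs the gap moves by 0.8 kcal/mol at most; 278 of the pairs have a gap that is called at B3LYP-D3(BJ)/def2-SVP: at ωB97M-V/def2-TZVP the order is kept in 240 of these, turned round in none and too close to call in 38; this pair is one of those counted.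

Turning to a further pair of the class, the gap at ωB97M-V/def2-TZVP is estimated as the gap at B3LYP-D3(BJ)/def2-SVP, plus or minus 0.8 kcal/mol in eight cases of ten; a single barrier is another matter: its median move, 6.2 kcal/mol, is at least twice the gap's, 0.4 kcal/mol; these numbers are on the change of level alone, not on how true either level is.

This pair's own move of the gap, 1.7 kcal/mol, lies beyond the 0.8 kcal/mol of eight in ten; at B3LYP-D3(BJ)/def2-SVP the two are too close to call; at ωB97M-V/def2-TZVP the methyl member has the lower barrier.

How often such an estimate holds was counted on some computed cases of the class; for further cases it may hold less often.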